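Exam question: for the step `COC[CH2:4][C:5](=O)[N-:1][Cl:8]>>COC[CH2:4][N:1]=[C:5]=O.[Cl-:8]`, what is "the barrier", and which numbers can stand for it?

Two bonds break and one forms: C4-N1 forms, C4-C5 breaks and N1-Cl8 breaks. C5-N1 rises to a double bond. In the reactant, N1 carries the negative charge and is joined to C5 and Cl8. C5 is the carbonyl carbon, joined to C4 and to its oxygen, and C4 is a methylene carbon that bears the methoxymethyl group. In the products, C4 is joined to N1, C5 is joined to N1 and to its oxygen, and Cl8 is a free ion with the negative charge. So the carbon chain moves from C5 to N1 in the same step that frees Cl8. As drawn, from left to right, this step is a Hofmann rearrangement of an N-haloamide anion to an isocyanate and a halide ion.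

One saddle point lies between these two ends, and its height is the open matter. How high does it stand above the reactant? What becomes of that height when the same structures are treated at other levels? What does a change of medium do to it? And where does the path end?

An answer in numbers needs a convention: energies are given in electronic energy at ωB97M-V/def2-TZVP//B3LYP-D3(BJ)/ma-def2-SVP (with p functions on hydrogen) in a conductor-like polarizable continuum model of water, unless something else is named, and a barrier is counted from the reactant at its lowest located minimum; the geometries were optimised in that medium too. On this footing the step faces a barrier above the reactant at its lowest located minimum, in electronic energy at ωB97M-V/def2-TZVP//B3LYP-D3(BJ)/ma-def2-SVP (with p functions on hydrogen) in a conductor-like polarizable continuum model of water that comes to 23.5 kcal/mol. That is one number for this saddle point, and others stand beside it.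

Now the level of theory is what varies. One set of structures, the saddle point and the minima on both sides as optimised at B3LYP-D3(BJ)/ma-def2-SVP (with p functions on hydrogen), gives a barrier in electronic energy above the reactant at its lowest located minimum in a conductor-like polarizable continuum model of water of 17.0 kcal/mol at B3LYP-D3(BJ)/ma-def2-SVP (with p functions on hydrogen), 23.5 kcal/mol at M06-2X/def2-TZVP, 22.5 kcal/mol at ωB97X-D/def2-TZVP and 23.5 kcal/mol at ωB97M-V/def2-TZVP.

The medium comes last. Going from the gas phase to a conductor-like polarizable continuum model of dichloromethane at B3LYP-D3(BJ)/ma-def2-SVP (with p functions on hydrogen), both on the geometries optimised in a conductor-like polarizable continuum model of water, in electronic energy, moves the barrier, counted from the reactant at its lowest located minimum, by 0.7 kcal/mol, which counts as about the same. Going from the gas phase to a conductor-like polarizable continuum model of acetonitrile at B3LYP-D3(BJ)/ma-def2-SVP (with p functions on hydrogen), both on the geometries optimised in a conductor-like polarizable continuum model of water, in electronic energy, moves the barrier, counted from the reactant at its lowest located minimum, by 0.9 kcal/mol, which counts as about the same.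

That leaves the place where the step leads. The path has a -43.8 kcal/mol reaction energy between the minima at the two ends of the path, in electronic energy at B3LYP-D3(BJ)/ma-def2-SVP (with p functions on hydrogen) in a conductor-like polarizable continuum model of water. The step ends with a -35.6 kcal/mol reaction energy between the minima at the two ends of the path, in electronic energy at ωB97M-V/def2-TZVP//B3LYP-D3(BJ)/ma-def2-SVP (with p functions on hydrogen) in a conductor-like polarizable continuum model of water.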